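The drawn reaction is `[CH2:1]1CCn2[c:8]1ncc2-c1c(cc(cc1)C#N)C.O=C1c2c(C([N:3]1[O:9])=O)cccc2>>c1(C#N)ccc(c(c1)C)-c1cn[c:8]2n1CC[CH:1]2.[N:3]1(C(c2ccccc2C1=O)=O)[OH:9]`. The substrate holds two fused five-membered rings: an imidazole ring and a saturated ring of three methylene carbons. C1 is the methylene carbon bonded to C8, and C8 is bonded to both imidazole nitrogens. The other side of the imidazole ring bears a phenyl ring, with a methyl group next to the point of attachment and a cyano group opposite it. The phthalimide oxyl has its oxygen O9 on the imide nitrogen N3, between two carbonyl groups. On the right of the arrow, the former H1 sits on O9 and C1 is a carbon radical: C1-H1 breaks and H1-O9 forms. This is a hydrogen atom transfer to the phthalimide N-oxyl radical.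

The forecaster was given the structures, the changing bonds, the method and what was asked, and no number. The forecaster pictured the electrophilic oxyl oxygen taking H1 from C1, with carbon, hydrogen and oxygen nearly in line. It reasoned that the radical at C1 should gain stabilisation by delocalisation into the imidazole ring through C8, much as at a benzylic position. The ring nitrogens should add further stabilisation. The forecaster expected help from a polar effect, since the electron-poor oxyl oxygen should meet a good donor in the imidazole. The forecaster judged that the twisted aryl group would have a weak influence on C1. The forecaster reasoned that the contacts holding the two partners together would be partly reorganised at the transition state, and it thought that this would count against the barrier. The forecaster inferred a barrier from these arguments and from the intrinsic barrier it expected for a transfer of this type. The forecaster argued that a carbon-hydrogen bond would inherently be longer than an oxygen-hydrogen bond, so C1-H1 should exceed H1-O9 in the transition structure.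

Computed geometries give C1-H1 at 1.09 Å at the start of the path, and next comes a C1-H1 distance of 1.30 Å at the transition state. The forecast of 1.29 Å for C1-H1 is 0.01 Å shorter than the calculated value. For the new bond, the computed structure shows H1-O9 measuring 1.24 Å at the transition state. The forecast of 1.20 Å for H1-O9 is 0.04 Å shorter than the calculated value. The hydroxy imide has H1-O9 of length 0.98 Å at the path's end. The ring bond to C8 comes to a C8-C1 distance of 1.49 Å in the path's first minimum, a C8-C1 distance of 1.44 Å in the transition structure and a C8-C1 distance of 1.38 Å at the path's end. The imide side shows N3-O9 of length 1.25 Å at the reactant end of the path, an N3-O9 distance of 1.32 Å in the transition structure and an N3-O9 distance of 1.36 Å at the path's end.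

The energies come next. Gas-phase electronic energy is meant, counted from the partners' complex. The source of both geometries and energies is the neural network potential OrbMol v2. The potential stands in for ωB97M-V/def2-TZVPD. The electronic energies were corrected by a small network taught on related steps at the potential's target DFT level. This step carries a reaction energy that comes to 6.9 kcal/mol from the first minimum to the last, where the products stay together as one complex. For the transfer of H1, the calculation shows a barrier of 20.2 kcal/mol. The blind forecast of 12.0 kcal/mol for the barrier lies 8.2 kcal/mol under the calculated value. The barrier counts from one arrangement and conformer of the partners, and a lower one is not ruled out. Zero-point energy is missing from the electronic energies, while a hydrogen moves in this step.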